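`[Rh+2:4]<-1<-2<-3<-4(<-[n:5]5c(-c6cccc[cH:6]6)cc(n6c5c(C#N)c(n6)SC)NC5CCCCC5)(<-[c]5(C)[c]1(C)[c]2([c]3(C)[c-]54C)C)[O:1]C(C)=[O:2]`

On both sides of the step the fused heterocycle keeps its cyano, methylthio and cyclohexylamino groups, and N5 stays on Rh4. You asked what the metal does to the aryl ring hanging off that heterocycle, so look at the step itself: `[Rh+2:4]<-1<-2<-3<-4(<-[n:5]5c(-c6cccc[cH:6]6)cc(n6c5c(C#N)c(n6)SC)NC5CCCCC5)(<-[c]5(C)[c]1(C)[c]2([c]3(C)[c-]54C)C)[O:1]C(C)=[O:2]>>[Rh+2:4]<-1<-2<-3<-4<-5(<-[O:1]=C(C)[OH:2])([c:6]6c(cccc6)-c6[n:5]5c5c(c(nn5c(NC5CCCCC5)c6)SC)C#N)<-[c-]5([c]4(C)[c]3([c]2(C)[c]15C)C)C`

At the start Rh4 carries pentamethylcyclopentadienyl and acetate. Acetate sits on the metal through O1, O2 is its free carbonyl oxygen, and C6 is the aryl carbon carrying H6. The step is a carbon-hydrogen cleavage at rhodium in which a bound carboxylate takes the hydrogen. In the drawing Rh4-C6 and H6-O2 form while C6-H6 breaks. The new ring at Rh4 holds C6, the neighbouring aryl carbon, the heterocycle carbon carrying the aryl ring, and N5. Both energies and geometries were produced by the neural network potential OrbMol v2. The whole carries one positive charge in all, and no counterion was included.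

The forecaster saw the structures, the kind of step and a remark on the starting form, and no number. It read the metal as a crowded, electron-poor cation and O2 as the internal base, and it reasoned that the aryl ring had to twist toward the plane of the fused heterocycle before C6 could reach Rh4, a reorganisation that would take up part of the barrier. It then judged that the electrophilic cation, the well-placed acetate and a cyano-bearing heterocycle that made N5 a weaker donor would keep the climb moderate, while the fused framework beside N5 added strain. For the product it weighed a strong new metal-carbon bond against the lost aryl carbon-hydrogen bond and the change of acetate into a weaker, neutral acetic acid donor, and it took these to cancel almost entirely, with strain tipping the step slightly uphill. At the transition state it pictured the metal-carbon bond as almost formed and the hydrogen roughly midway between C6 and O2, on a substantially stretched carbon-hydrogen bond.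

Now turn to the calculation. OrbMol v2 approximates ωB97M-V/def2-TZVPD, and a small network taught at that level on like steps corrected the electronic energies. Opening the carboxylate chelate comes before this step and is not in the barrier. Gas-phase electronic energy is meant, measured from the starting minimum. The step takes a climb of 8.8 kcal/mol to the saddle point. The barrier belongs to one starting conformer. The guess for the barrier, 16.0 kcal/mol, lay 7.2 kcal/mol too high. The step ends 9.7 kcal/mol below its start. The product side faces a return barrier of 18.5 kcal/mol. On the end minus the start the forecaster named 1.0 kcal/mol, which is 10.7 kcal/mol too high. The electronic energies include no zero-point energy, and a hydrogen moves in this step.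

Next, follow the atoms, beginning with the metal and its incoming carbon. Before the step Rh4-C6 is 2.97 Å, at the saddle point 2.23 Å, after the step 2.02 Å. For Rh4-C6 in the transition structure the forecast stood at 2.21 Å, 0.02 Å too short. Then watch the hydrogen leave. C6-H6 passes from 1.09 Å before the step to 1.32 Å in the transition structure. For C6-H6 at the saddle the forecast stood at 1.36 Å, 0.04 Å too long. H6-O2 is 1.32 Å in the transition structure and 0.98 Å after the step. At the saddle point the angle C6-H6-O2 comes to 167°. Finally, check the contacts that stay on the metal throughout. Rh4-N5 goes from 2.16 Å through 2.14 Å at the saddle point to 2.14 Å. Rh4-O1 goes from 2.01 Å through 2.08 Å in the transition state to 2.16 Å. The angle N5-Rh4-C6 is 76° at the transition state and 78° after the step. The angle O1-Rh4-C6 measures 98° at the saddle point. Keep the boundaries of this picture in view as well. The remaining steps of the cycle were not computed.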